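`C[C:8](=[O:10])[C:1](c1ccncc1)=[C:3]=[O:5].C[C:2]#[CH:9]`

A methyl group sits on C8, a pyridine ring on C1, a second methyl group on C2 and a single hydrogen on C9 in the reaction as drawn: `C[C:8](=[O:10])[C:1](c1ccncc1)=[C:3]=[O:5].C[C:2]#[CH:9]>>C[c:8]1[o:10][cH:9][c:2](C)[c:3](=[O:5])[c:1]1-c1ccncc1`. As drawn, from left to right, this step is a [4+2] cycloaddition of an alpha-oxoketene with an alkyne to a 4H-pyran-4-one.

The ketene partner `C[C:8](=[O:10])[C:1](=[C:3]=[O:5])c1ccncc1` holds its reacting atoms in one open chain: O10 is doubly bonded to C8, C8 is singly bonded to C1, C1 is doubly bonded to C3, and C3 is doubly bonded to O5. C8 with its methyl group and O10 makes up an acetyl group, and this group stands on C1 beside the ketene carbon C3. C1 carries no hydrogen: its three neighbours are C8, C3 and a carbon of the pyridine ring. C3 has only C1 and O5 as neighbours. The pyridine ring is joined to C1 through the ring carbon opposite its nitrogen, and none of its atoms appears among the bonds that change. The other partner, `[CH:9]#[C:2]C`, is propyne: C2 and C9 are joined by a triple bond, C2 carries the methyl group, and C9 is the terminal carbon with its hydrogen.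

Two bonds form between the partners. O10-C9 joins the acetyl oxygen to the terminal alkyne carbon, and C3-C2 joins the ketene carbon to the alkyne carbon that bears the methyl group. Every atom of both molecules ends up in the product `C[c:8]1[o:10][cH:9][c:2](C)[c:3](=[O:5])[c:1]1-c1ccncc1`. The other bonds of the chain are redrawn: O10-C8 drops to a single bond, C1-C3 drops to a single bond, C8-C1 rises to a double bond, and C9-C2 drops to a double bond. C3-O5 is drawn as a double bond on both sides of the reaction. The product ring has six atoms, in the order O10, C8, C1, C3, C2 and C9. Each group stays on its atom: methyl on C8, the pyridine ring on C1, the carbonyl oxygen O5 on C3, methyl on C2 and hydrogen on C9. C1 and C2 thus flank the carbonyl carbon C3, and O10 is the ring oxygen between C8 and C9.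

How far have O10-C9 and C3-C2 come at the saddle point, and where does that place this step among its like?

At B3LYP-D3(BJ)/def2-SVP in the gas phase: electronic energies, counted from the complex of the two partners; a bond's progress is the share made of its change in Wiberg bond order between the path's two ends. 23.0 kcal/mol up to the saddle point, -59.2 kcal/mol from end to end of the path. At the saddle point O10-C9 measures 2.19 Å (bond order 0.19) and C3-C2 measures 2.04 Å (bond order 0.36). On the mean the two forming bonds have come 26% of their way at the saddle point; the 102 steps of its class computed alike show a median of 24%, eight of ten between 15% and 27%: this step lies at the upper edge of that span, within a point of its end. These steps split at their median reaction energy, -58.8 kcal/mol: the more downhill half has its saddle points at a median of 21%, the other half at 26%: in this class the bonds have come less far at the saddle points of the more downhill steps; this step is of the more downhill half. Its class beside two others computed alike, in the order of their median reaction energies; each gives that median and the median of how far the bonds have come at the saddle points: this step's class, 102 steps: -58.8 kcal/mol, 24%; a loss of carbon dioxide from a beta-lactone ([2+2] cycloreversion to an alkene), 167 steps: -14.9 kcal/mol, 59%; a retro-Diels-Alder loss of an alkene from a bicyclooctadiene to an arene, 108 steps: -5.2 kcal/mol, 51%. Over the steps of this step's class the bond in O10-C9's place is the further along at the saddle point in 0 of every 100, the one in C3-C2's place in 81; in 19 the two are level or no call can be made; in this step C3-C2 is the further along. Eight of ten or more of the steps of this step's class keep within 9 points of its median; allow for as much on a next step of the class; less far the more downhill that next step is.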